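What does this step do to its atoms, and how much does its barrier depend on the kind of calculation behind it?

Start with what sits at the reacting atoms in the reaction as drawn, `CO[C:4](C)=[CH2:6].C[C:2](=[O:8])[O:3][OH:5]>>CO[C@@:4]1(C)[CH2:6][O:5]1.C[C:2]([OH:8])=[O:3]`. C4 carries a methoxy group and a methyl group, and a double bond joins it to C6, a methylene end with two hydrogens. As drawn, from left to right, this step is an epoxidation of an alkene by a peracid (the Prilezhaev reaction).

The alkene is `C=C(C)OC` and the peracid is `C[C:2](=[O:8])[O:3][OH:5]`. In the peracid, C2 carries a methyl group and the carbonyl oxygen O8, and a chain of two oxygens runs from C2 through O3 to O5. The hydrogen H5 sits on O5, at the end of that chain.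

Now read across the arrow. Three bonds form in this step: C6-O5, C4-O5 and H5-O8. Two bonds break: O5-H5 and O5-O3. O5 thus leaves the peracid and becomes attached to both alkene carbons, while H5 passes from O5 to O8. C6-C4 drops to a single bond. On the other side, C2-O8 drops to a single bond and O3-C2 rises to a double bond.

What is new in `CO[C@@:4]1(C)[CH2:6][O:5]1` is a three-membered ring of C4, C6 and O5, in which C4 keeps its methoxy and methyl groups. The other product is `C[C:2](=[O:3])[OH:8]`, where O3 is now the carbonyl oxygen on C2 and O8 bears the hydrogen.

The geometries come from B3LYP-D3(BJ)/def2-SVP; the barriers, electronic energies in the gas phase, count from the separated molecules. 23.2 kcal/mol at M06-2X/def2-TZVP, 19.8 kcal/mol at ωB97M-V/def2-TZVP: this step's barrier moves by -3.4 kcal/mol between the two. Of its class 149 steps are computed alike: for them that move has a median of -3.9 kcal/mol, and eight of ten lie between -4.4 kcal/mol and -3.1 kcal/mol: this step lies inside that span. The barrier at M06-2X/def2-TZVP with the class's median added came within 0.8 kcal/mol of the barrier at ωB97M-V/def2-TZVP in eight of ten or more of these steps: allow for as much on a next step of the class. This step's own sum, 19.3 kcal/mol, misses its barrier at ωB97M-V/def2-TZVP by 0.5 kcal/mol: within the allowance.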